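`O=C[C:9]([CH:3]=[CH2:7])=[CH2:8].C[C:6](c1ccco1)=[S:5]`

No bond has to break outright; the ones to make are C7-C6 and C8-S5, as drawn here: `O=C[C:9]([CH:3]=[CH2:7])=[CH2:8].C[C:6](c1ccco1)=[S:5]>>C[C@:6]1(c2ccco2)[CH2:7][CH:3]=[C:9](C=O)[CH2:8][S:5]1`. As drawn, from left to right, this step is a hetero-Diels-Alder reaction of a diene with a thiocarbonyl compound. On the left stand two molecules. The diene is `[CH2:7]=[CH:3][C:9](=[CH2:8])C=O`, a chain of four carbons, C7, C3, C9 and C8, with an aldehyde group on C9. C7 and C8 are the ends of this chain, each a methylene carbon bearing two hydrogens. The partner is the thiocarbonyl compound `C[C:6](=[S:5])c1ccco1`, in which C6 is double-bonded to S5 and also bears a methyl group and a furan ring, attached through the ring carbon next to the ring oxygen. The product `C[C@:6]1(c2ccco2)[CH2:7][CH:3]=[C:9](C=O)[CH2:8][S:5]1` is one molecule, a six-membered ring made up of one sulfur and five carbons. C7-C6 forms and joins one end of the diene to the thiocarbonyl carbon. C8-S5 forms at the other end and gives S5 two carbon neighbours. C7-C3 and C9-C8 each drop to a single bond. C6-S5 drops to a single bond too. C3-C9 rises to a double bond, with the aldehyde group on C9 and one hydrogen on C3. C6 now holds four different groups: the methyl group, the furan ring, C7 and S5. The product is drawn as one mirror form. A reaction energy is the difference between the separate, relaxed molecules of the two sides; the geometries come from B3LYP-D3(BJ)/def2-SVP and stay the same at both levels; all energies are electronic energies in the gas phase. From B3LYP-D3(BJ)/def2-SVP to B3LYP-D3(BJ)/def2-TZVP this step's reaction energy goes from -36.6 kcal/mol to -31.8 kcal/mol; the shift is +4.8 kcal/mol. Among the 160 steps counted for this class, the median shift is +5.4 kcal/mol, with eight of ten between +4.4 kcal/mol and +6.3 kcal/mol; this step, not one of those counted, lies inside that span. Given a further step of the class, add 5.4 kcal/mol to its reaction energy at B3LYP-D3(BJ)/def2-SVP to estimate the one at B3LYP-D3(BJ)/def2-TZVP, allowing 1.0 kcal/mol, as far as that span reaches from the median; such a margin covers the move from one level to the other and says nothing of the error left at the second. This step by the rule: -36.6 kcal/mol plus 5.4 kcal/mol comes to -31.2 kcal/mol, where B3LYP-D3(BJ)/def2-TZVP gives -31.8 kcal/mol; the difference, 0.6 kcal/mol, is inside the margin; without the median shift the two values lie 4.8 kcal/mol apart. With the geometries unchanged, a better level, ωB97M-V/def2-TZVP, gives this step a reaction energy of -41.4 kcal/mol.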